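`O=C1CC[N+:9](=[CH2:4])[N-:1]1.Fc1ccccc1[C:3]#[CH:7]>>O=C1CC[N:9]2[CH2:4][C:3](c3ccccc3F)=[CH:7][N:1]12`

`O=C1CC[N+:9](=[CH2:4])[N-:1]1.Fc1c(F)c(F)c([C:3]#[CH:7])c(F)c1F>>O=C1CC[N:9]2[CH2:4][C:3](c3c(F)c(F)c(F)c(F)c3F)=[CH:7][N:1]12`

The two reactions shown share their class: either one, taken from left to right as drawn, is a 1,3-dipolar cycloaddition of an azomethine imine to an alkyne.

One group separates the two reactions: the ring on C3 is a 2-fluorophenyl group in the 2-fluorophenyl member and a pentafluorophenyl group in the pentafluorophenyl member. Four ring carbons that bear hydrogen in the 2-fluorophenyl member bear fluorine in the pentafluorophenyl member. The left-hand side of each reaction holds two molecules. One, identical in both members, is the azomethine imine, built on a five-membered ring that contains a carbonyl group. In it, N9 carries the positive formal charge and a double bond to the methylene carbon C4, and the neighbouring N1 carries the negative formal charge. The other molecule is a terminal alkyne, with C3 triple-bonded to C7 and a hydrogen on C7. The right-hand side of each reaction is one uncharged molecule with two five-membered rings fused to each other. N1 and N9 are the atoms that these rings share. Two bonds form, C4-C3 and N1-C7, and they close the new ring of N9, C4, C3, C7 and N1. C4-N9, drawn double on the left, is drawn single on the right. C3-C7, drawn triple on the left, is drawn double on the right. On both sides the changed group stands directly on C3, an atom whose bonds change: on the left as the substituent of the alkyne, on the right as the substituent of the new ring. Its fluorine atoms lie further off, on the ring carbons of that group.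

Right-hand side less left-hand side, taken between the separate, relaxed molecules of the two sides: that is either member's reaction energy; the four reaction energies are computed at B3LYP-D3(BJ)/def2-SVP for the gas phase; which member has the lower, that is the more negative, reaction energy is said only for differences above 1.0 kcal/mol; the same structures, optimised at B3LYP-D3(BJ)/def2-SVP, are used for both kinds of energy, and the harmonic frequencies come from that level; each free energy is that of ideal gases at 1 atm and 298.15 K; where two molecules become one, the free motion of two is traded for vibration in one, and the entropy so lost puts the reaction energy in free energy above the electronic one.

In electronic energy the reaction energy of the 2-fluorophenyl member is -63.9 kcal/mol and that of the pentafluorophenyl member -64.4 kcal/mol: a difference of 0.5 kcal/mol, too close to call.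

Taken in free energy, the reaction energy is -44.9 kcal/mol in the 2-fluorophenyl member's case and -46.1 kcal/mol in the pentafluorophenyl member's: a difference of 1.2 kcal/mol, and the pentafluorophenyl member lies lower.

The difference, the pentafluorophenyl member's reaction energy less the 2-fluorophenyl member's, is what a formal exchange would cost or give: the pentafluorophenyl member's reaction forwards together with the 2-fluorophenyl member's backwards.

Between electronic energy and free energy the shifts in reaction energy are +19.0 kcal/mol for the 2-fluorophenyl member, +18.3 kcal/mol for the pentafluorophenyl member; the difference between the two changes by 0.7 kcal/mol, from -0.5 kcal/mol to -1.2 kcal/mol.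

Within the class (263 counted pairs from 257 reactions), signs aside, the median is 18.0 kcal/mol for a reaction energy's shift and 0.5 kcal/mol for a difference's change, and 1.0 kcal/mol bounds the change in eight pairs out of ten; ranking is possible in electronic energy for 197 pairs: in free energy the ranking comes out the same in 194, opposite in none, too close to call in 3; this pair was itself counted for the class.

If a pair is a new one of this class, carry the difference in electronic energy over unchanged; eight times out of ten the difference in free energy lies within 1.0 kcal/mol of that; of the 197 ranked pairs the ranking survives in 194; for a single reaction energy the median shift is 18.0 kcal/mol: at least twice a difference's 0.5 kcal/mol; the 1.0 kcal/mol reflects how the differences scatter, not how accurate the harmonic treatment is.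

For this pair the rule is off by 0.7 kcal/mol, a miss within the 1.0 kcal/mol that covers eight pairs in ten; and a ranking is possible in free energy (the pentafluorophenyl member lower) but not in electronic energy.

How often such an estimate holds was counted on some computed cases of the class; for further cases it may hold less often.

B3LYP-D3(BJ)/def2-SVP puts the electronic reaction energies too low: on the same geometries ωB97M-V/def2-TZVP gives -60.6 kcal/mol for the 2-fluorophenyl member and -60.8 kcal/mol for the pentafluorophenyl member.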